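What can be said before any calculation? Only what the drawings carry. In `O=[C:9]=[CH:1]Br`, C9 is the central carbon of the ketene: it holds its own oxygen by a double bond and is doubly bonded to C1, and C1 carries one hydrogen and a bromine. In `C1CC([CH:8]=[O:2])C1`, C8 is the aldehyde carbon: it is doubly bonded to O2 and carries one hydrogen and a cyclobutyl ring. The product is `O=[C:9]1[O:2][C@@H:8](C2CCC2)[C@@H:1]1Br`, a lactone whose own ring has four atoms. Its ring runs through C9, C1, C8 and O2, and the bromine and the cyclobutyl ring stay on their carbons as neighbours.

Which bonds have to change to get there? C1-C8 forms, and C9-O2 forms. C1-C9 drops to a single bond, and C8-O2 drops to a single bond. A sceptic wants those changes in numbers, and numbers need their terms: bond orders are Wiberg bond orders in the IAO basis and charges are IAO charges.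

What has to be known, then? Where does the transition state lie on the path? How high is it? Do the two new bonds change together or one after the other? How many stages does the path have? The drawings are silent on all four questions, and each answer has to come from the calculation. What follows is electronic energy at B3LYP-D3(BJ)/def2-SVP in the gas phase wherever nothing else is named, with each barrier counted from the complex of the two partners.

The place to begin is the reactant end of the stretch in which the bonds change, with the eye on the gaps between C1 and C8 and between C9 and O2: 1% into the stretch of the path in which the bonds change, the electronic energy at B3LYP-D3(BJ)/def2-SVP in the gas phase stands at 11.5 kcal/mol above the complex of the two partners; C1-C8 is 2.70 Å long (bond order 0.03), C9-O2 is 2.19 Å long (0.11).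

Next comes the top of the climb, and the question of its position. In the calculation, the transition state lies at 29% of the stretch of the path in which the bonds change. The same two gaps are the thing to inspect at that point: 29% into the stretch of the path in which the bonds change, the electronic energy at B3LYP-D3(BJ)/def2-SVP in the gas phase stands at 20.1 kcal/mol above the complex of the two partners; C1-C8 is 2.42 Å long (bond order 0.27), C9-O2 is 1.66 Å long (0.55).

How high is that top? The climb comes out as a 20.1 kcal/mol barrier in electronic energy above the complex of the two partners at B3LYP-D3(BJ)/def2-SVP in the gas phase. Right beside it stands a 22.7 kcal/mol barrier in electronic energy above the complex of the two partners at ωB97M-V/def2-TZVP//B3LYP-D3(BJ)/def2-SVP in the gas phase.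

Is that position early or late? Judged by how far the bond changes have come, the transition state is early.

Now the question of sequence, taken one new bond at a time, beginning with the bond to the aldehyde carbon. Along the path, C1-C8 reaches half of its change at 42% of the stretch of the path in which the bonds change. For the bond to the aldehyde oxygen, C9-O2 reaches half of its change at 29% of that stretch.

And the number of stages? In the computed profile, the path has a single stage.

What remains to be checked is the product end of the stretch, where the same two gaps have to show whether the ring has closed: 97% into the stretch of the path in which the bonds change, the electronic energy at B3LYP-D3(BJ)/def2-SVP in the gas phase stands at 12.6 kcal/mol below the complex of the two partners; C1-C8 is 1.63 Å long (bond order 0.93), C9-O2 is 1.38 Å long (0.99).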